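I start with the ring in which the bonds change, and I want the step in front of me: `CC(=O)[C:5]#[N+:1][O-:9].CC[C:4](C(F)F)=[O:3]>>CC[C@@:4]1(C(F)F)[O:9][N:1]=[C:5](C(C)=O)[O:3]1`. At the transition state the reacting atoms form a ring of five atoms: C5, N1, O9, C4 and O3. As drawn, from left to right, this step is a 1,3-dipolar cycloaddition of a nitrile oxide to a carbonyl group.

Now I read the left side. C5 carries the acetyl group and is triple-bonded to N1. N1 bears a positive formal charge. O9, bonded to N1, bears a negative one. That is one molecule. In the other, C4 carries an ethyl group and a difluoromethyl group, and it is double-bonded to O3.

Now the right side. Two bonds form: C5-O3 and O9-C4. O3-C4 drops to a single bond. C5-N1 is drawn triple on the left and double on the right. The formal charges are gone. O3 and O9 are both bonded to C4, and C5 keeps the acetyl group. That settles what the drawing can tell me.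

The drawing holds no energies, so I put the open points as questions. How high is the saddle point above the two molecules? How much energy lies between the two sides? How far do these numbers differ from level to level?

I fix the structures next. The saddle point and the minima on both sides were optimised at B3LYP-D3(BJ)/def2-SVP. Every other level I take up is a single point on those structures. Energies are given in electronic energy at B3LYP-D3(BJ)/def2-SVP in the gas phase and a barrier is counted from the separated molecules, unless something else is named. For this step the calculation finds a 7.1 kcal/mol barrier in electronic energy above the separated molecules at B3LYP-D3(BJ)/def2-SVP in the gas phase. Between the two sides it has a -34.2 kcal/mol reaction energy in electronic energy between the separate, relaxed molecules of the two sides at B3LYP-D3(BJ)/def2-SVP in the gas phase. That pair is my reference.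

Now I change the basis set alone and take B3LYP-D3(BJ)/def2-TZVP. Here the step has a 10.9 kcal/mol barrier in electronic energy above the separated molecules at B3LYP-D3(BJ)/def2-TZVP//B3LYP-D3(BJ)/def2-SVP in the gas phase. Between the two sides I get a -29.6 kcal/mol reaction energy in electronic energy between the separate, relaxed molecules of the two sides at B3LYP-D3(BJ)/def2-TZVP//B3LYP-D3(BJ)/def2-SVP in the gas phase. From B3LYP-D3(BJ)/def2-SVP to B3LYP-D3(BJ)/def2-TZVP//B3LYP-D3(BJ)/def2-SVP the barrier, counted from the separated molecules, rises by 3.8 kcal/mol; both barriers are in electronic energy in the gas phase.

Next I keep that basis set and change the functional, which brings me to ωB97M-V/def2-TZVP. The saddle point now stands at a 9.8 kcal/mol barrier in electronic energy above the separated molecules at ωB97M-V/def2-TZVP//B3LYP-D3(BJ)/def2-SVP in the gas phase. For the two sides I have a -41.9 kcal/mol reaction energy in electronic energy between the separate, relaxed molecules of the two sides at ωB97M-V/def2-TZVP//B3LYP-D3(BJ)/def2-SVP in the gas phase. From B3LYP-D3(BJ)/def2-SVP to ωB97M-V/def2-TZVP//B3LYP-D3(BJ)/def2-SVP the barrier, counted from the separated molecules, rises by 2.7 kcal/mol; both barriers are in electronic energy in the gas phase.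

One level remains, M06-2X/6-31G(d), with another functional and another basis set. The step has an 8.5 kcal/mol barrier in electronic energy above the separated molecules at M06-2X/6-31G(d)//B3LYP-D3(BJ)/def2-SVP in the gas phase. Between the two sides I find a -47.3 kcal/mol reaction energy in electronic energy between the separate, relaxed molecules of the two sides at M06-2X/6-31G(d)//B3LYP-D3(BJ)/def2-SVP in the gas phase. From B3LYP-D3(BJ)/def2-SVP to M06-2X/6-31G(d)//B3LYP-D3(BJ)/def2-SVP the barrier, counted from the separated molecules, rises by 1.4 kcal/mol; both barriers are in electronic energy in the gas phase.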